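Student: When these two molecules close a ring, which atoms join, how far have the new bonds come at the saddle point, and how high is the climb?

Tutor: Start with the drawing. Partner A is `COC(=O)[C:3](C#N)=[N+:6]=[N-:7]`, which bears C3, N6 and N7, and partner B is `C[C:5]#[C:2]Br`, which bears C2 and C5. C3 is the diazo carbon, and it carries an ester group and a cyano group. N6 sits in the middle of the diazo unit and N7 at its end. On the alkyne, C2 bears the bromine and C5 bears a methyl group. The whole change is `COC(=O)[C:3](C#N)=[N+:6]=[N-:7].C[C:5]#[C:2]Br>>COC(=O)[C@:3]1(C#N)[N:6]=[N:7][C:2](Br)=[C:5]1C`. The bonds that form are C3-C5 and N7-C2, and the product is a five-membered ring.

What would one say from the structures alone? The forecaster mistakenly reasoned that the two acceptor groups make C3 the electrophilic end of the diazo unit (the carbon is in fact the nucleophilic end and the terminal nitrogen the electrophilic one), and it thought N7 only a weak nucleophile. It reasoned that bromine and methyl both feed the triple bond, so that C5 should be the nucleophilic carbon. The forecaster concluded that the carbon-carbon contact would be the further developed of the two and the closer one. The forecaster judged that the paired polarities, as it had assigned them, should help, while bending the alkyne and giving up conjugation in the diazo unit would cost something.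

Now the saddle point itself, where the reacting atoms form a ring of five atoms. The optimised structure has 2.35 Å for C3-C5 and 2.14 Å for N7-C2 at the transition state. For the carbon-carbon contact, the forecast of 2.25 Å for C3-C5 is 0.10 Å shorter than the calculated value and counts as a hit. The forecast of 2.55 Å for N7-C2 is 0.41 Å longer than the calculated value.

Distances of different atom pairs are awkward to set side by side, and bond orders help here; by bond order is meant the Wiberg bond order in the IAO basis, by charge the IAO charge, at B3LYP-D3(BJ)/def2-SVP. On that scale C3-C5 has made 25% of its change in bond order at the transition state, and N7-C2 has made 29% of its change in bond order. On the question of which bond is further along, the blind forecast that C3-C5 would be further along than N7-C2 at the transition state does not hold: at the transition state, N7-C2 and C3-C5 are about equally far along. As to where on the path this point lies, the saddle point is early.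

What does it cost to bend each molecule into this shape? A word on the convention comes before any energy: barriers are counted from the complex of the two partners; unless something else is named they are given in electronic energy, in the gas phase, at ωB97M-V/def2-TZVP//B3LYP-D3(BJ)/def2-SVP. The calculation finds that the electronic distortion energy of partner B at B3LYP-D3(BJ)/def2-SVP in the gas phase, 13.4 kcal/mol, is smaller than that of partner A, 22.2 kcal/mol. Against that cost stands an electronic interaction energy of -18.9 kcal/mol between the two distorted partners at the transition state at B3LYP-D3(BJ)/def2-SVP in the gas phase.

Then the climb: the step has a 28.4 kcal/mol barrier in electronic energy above the complex of the two partners at ωB97M-V/def2-TZVP//B3LYP-D3(BJ)/def2-SVP in the gas phase. Beyond the saddle point the ring closes with a -39.6 kcal/mol reaction energy in electronic energy between the minima at the two ends of the path at ωB97M-V/def2-TZVP//B3LYP-D3(BJ)/def2-SVP in the gas phase. Regarding the height, the blind forecast of 17.0 kcal/mol for the barrier in electronic energy above the complex of the two partners at ωB97M-V/def2-TZVP//B3LYP-D3(BJ)/def2-SVP in the gas phase lies 11.4 kcal/mol under the calculated value.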